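In `CC(C)/[CH:2]=[S+:1]/[O-:7].c1coc([CH:5]=[CH2:9])n1>>CC(C)[C@@H:2]1[S:1][O:7][CH2:9][C@H:5]1c1ncco1` two bonds have to be made, C2-C5 and O7-C9, and none has to be broken outright: C2-S1 drops to a single bond, and C5-C9 drops to a single bond. A further bond at the reacting atoms, S1-O7, is drawn as a single bond on both sides of the arrow.

Take the left side. In `CC(C)/[CH:2]=[S+:1]/[O-:7]` the chain of three atoms C2, S1 and O7 carries the formal charges, positive on S1 and negative on O7. C2 bears an isopropyl group and one hydrogen and is doubly bonded to S1. In `[CH2:9]=[CH:5]c1ncco1` the double bond runs between C5 and C9. C5 bears one hydrogen and the oxazole ring, attached at the ring carbon that stands between nitrogen and oxygen, and C9 is a methylene end. Neither the oxazole ring nor the isopropyl group has a bond that changes in the step.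

The two ends of the three-atom chain, C2 and O7, are the atoms that take up the new bonds. The pairing as drawn joins C2 to C5, the carbon with the oxazole ring, and O7 to C9, the methylene end.

The product `CC(C)[C@@H:2]1[S:1][O:7][CH2:9][C@H:5]1c1ncco1` has a five-membered ring, read round as S1, O7, C9, C5, C2 and back to S1. It carries no formal charges. Sulfur has two single bonds, one to C2 and one to O7, and the isopropyl group on C2 and the oxazole ring on C5 stand on adjacent ring atoms. C2 and C5 are doubly bonded carbons on the left side and stereocentres on the right.

The saddle point of this step has the reacting atoms in a ring of five atoms, and its shape is exo. How high does that saddle point stand?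

No structure was relaxed in a solvent: each number there rests on single points at the gas-phase geometries and is set against the gas phase; energies are electronic, at B3LYP-D3(BJ)/def2-SVP, the barrier counted from the complex of the two partners; 0.5 kcal/mol or less counts as about the same. For this step the calculation gives a barrier of 15.1 kcal/mol in the gas phase. In acetonitrile the conductor-like model raises the barrier by 1.3 kcal/mol and SMD raises it by 0.7 kcal/mol. In toluene the conductor-like model raises the barrier by 0.7 kcal/mol and SMD raises it by 0.2 kcal/mol: the second counts as about the same as in the gas phase. Acetonitrile leaves the barrier 0.6 kcal/mol above where toluene leaves it, both in the conductor-like model. By charge is meant the IAO charge. The labelled atoms are, as drawn, C2, S1 and O7 of `CC(C)/[CH:2]=[S+:1]/[O-:7]` and C5 and C9 of `[CH2:9]=[CH:5]c1ncco1`: C2-C5 and O7-C9 form at them, C2-S1 and C5-C9 each drop to a single bond, and S1-O7 is drawn single on both sides. At the transition state the labelled atoms bear 0.52 e less charge, signs aside, than at the reactant end of the path. Of every 100 steps computed alike whose labelled atoms bear over 0.10 e less charge, signs aside, at the transition state, acetonitrile in the conductor-like model lowers the barrier in 31, leaves it about the same in 36 and raises it in 33: this step is one of the 33 with the higher barrier; in SMD acetonitrile raises this step's barrier. The def2-SVP basis is too small for the bonds of oxidised sulfur. On the same geometries the more reliable ωB97M-V/def2-TZVP gives this step a gas-phase barrier of 23.6 kcal/mol.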